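In `C1CC(/[CH:5]=[CH:3]/[CH2:8][B:2]2OCCO2)C1>>C1CC([C@H:5]([CH:3]=[CH2:8])[B:2]2OCCO2)C1`, C5 carries one hydrogen and a cyclobutyl group, C3 carries one hydrogen, and C8 is a methylene carbon bonded to the boron atom B2. As drawn, from left to right, this step is a 1,3-borotropic shift of an allylboron compound. The reactant `[CH:3](=[CH:5]\C1CCC1)/[CH2:8][B:2]1OCCO1` contains an allyl unit of three carbons, with a double bond between C5 and C3 and a single bond between C3 and C8. The cyclobutyl group and C8 stand trans across that double bond as drawn. C5 and C8 are the two ends of the unit, and C3 is its middle atom. Boron has three bonds in the reactant: one to C8 and one to each of two oxygen atoms. Those oxygen atoms belong to a ring that also holds two methylene carbons joined to each other. That ring has five members, boron included, and it stays unchanged as drawn. The cyclobutane ring has four carbons and also stays unchanged as drawn. One bond forms and one breaks: the new B2-C5 bond forms at the substituted end of the allyl unit, and the B2-C8 bond breaks at its unsubstituted end. C3-C5 drops to a single bond, and C8-C3 rises to a double bond. In the product `[CH2:8]=[CH:3][C@H:5]([B:2]1OCCO1)C1CCC1`, C5 is a stereocentre bearing hydrogen, the cyclobutyl group, boron and a vinyl group made up of C3 and C8, with C8 now a terminal methylene carbon. Gas phase, electronic energies, barriers from the reactant at its lowest located minimum; the geometries come from B3LYP-D3(BJ)/def2-SVP. From M06-2X/def2-TZVP to ωB97M-V/def2-TZVP this step's barrier goes from 39.0 kcal/mol to 40.5 kcal/mol: by +1.5 kcal/mol. Among the 87 steps of its class computed alike the median move is +1.6 kcal/mol; between +1.2 kcal/mol and +1.8 kcal/mol lie eight of ten: this step lies inside that span. The barrier at M06-2X/def2-TZVP with the class's median added came within 0.4 kcal/mol of the barrier at ωB97M-V/def2-TZVP in eight of ten or more of these steps: allow for as much on a next step of the class. On this step itself 39.0 kcal/mol with the median added gives 40.6 kcal/mol, 0.1 kcal/mol from the 40.5 kcal/mol at ωB97M-V/def2-TZVP: within that allowance; without the median added the miss is 1.5 kcal/mol; this step is itself among the 87 steps counted.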